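`c1cncc(-[n:7]2[n:6][cH:9][n:5][n:1]2)c1>>c1cncc([N-:7][N+:6]#[CH:9])c1.[N:5]#[N:1]`

`FC(F)(F)[n:7]1[n:6][cH:9][n:5][n:1]1>>FC(F)(F)[N-:7][N+:6]#[CH:9].[N:5]#[N:1]`

Each of the two reactions drawn here, read from left to right, is a loss of dinitrogen from a 2-substituted tetrazole to a nitrile imine.

In the 3-pyridyl member and the trifluoromethyl member alike, the reactant contains a five-membered ring of four nitrogen atoms and one carbon atom, and that carbon bears a hydrogen. Going round the ring, the atoms are N7, N6, C9, N5 and N1, with N1 bonded back to N7. Two ring bonds break, C9-N5 and N7-N1, and no new bond between separate atoms forms. N1 and N5 stay joined and leave the ring as dinitrogen, with N1-N5 drawn as a triple bond in that product. The remaining chain runs N7, N6, C9: C9-N6 is drawn as a triple bond there, N6 carries a formal positive charge, N7 a formal negative charge, and C9 keeps its hydrogen. The one change between the two reactions is the group on N7. In the 3-pyridyl member it is a pyridine ring, bonded through a carbon separated from the pyridine nitrogen by one further ring carbon; in the trifluoromethyl member it is a carbon bearing three fluorines. Either way the group sits directly on N7, an atom that loses a bond, and it stays there in the nitrile imine.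

Which barrier is the lower is said only for gaps over 1.0 kcal/mol; the barriers are given in electronic energy, all of them at B3LYP-D3(BJ)/def2-SVP; for either member a barrier is the height above the reactant at its lowest located minimum; one set of geometries, from the gas phase, serves both media. The 3-pyridyl member's barrier stands at 39.2 kcal/mol and the trifluoromethyl member's at 33.2 kcal/mol in the gas phase: the trifluoromethyl member has the lower barrier, by 6.0 kcal/mol. In a conductor-like polarizable continuum model of toluene one finds a barrier of 40.1 kcal/mol for the 3-pyridyl member and of 33.6 kcal/mol for the trifluoromethyl member; between the two lies a gap of 6.5 kcal/mol, the trifluoromethyl member being the lower. Going from the gas phase to the conductor-like model of toluene, the barrier of the 3-pyridyl member moves by +0.9 kcal/mol, that of the trifluoromethyl member by +0.4 kcal/mol; the trifluoromethyl member's barrier less the 3-pyridyl member's makes a gap of -6.0 kcal/mol before the change and of -6.5 kcal/mol after, a move of 0.5 kcal/mol. Among 46 counted pairs that 46 reactions of the class form, the sizes of the moves have these medians: 1.7 kcal/mol for a barrier, 0.2 kcal/mol for a gap; for eight of ten gaps the move is 0.7 kcal/mol or less; 30 of the pairs have a gap that is called in the gas phase: in the conductor-like model of toluene the order is kept in 27 of these, turned round in none and too close to call in 3; this pair is one of those counted. With a further pair of the class in view, carry the gap over from the gas phase to the conductor-like model of toluene unchanged and allow 0.7 kcal/mol, which covers eight cases of ten; the barriers themselves move at least twice as far: 1.7 kcal/mol in the median against 0.2 kcal/mol; the 0.7 kcal/mol comes from the spread of the gaps' moves and says nothing of the error of the continuum model. Worked on this pair: a move of 0.5 kcal/mol, within the allowance of 0.7 kcal/mol; the order of the two holds, with the trifluoromethyl member the lower in the gas phase as in the conductor-like model of toluene.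

How often such an estimate holds was counted on some computed cases of the class; for further cases it may hold less often.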